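The step as drawn: `COC(=O)[C:6]#[N+:3][N-:8]C.CCC[C:9]#[N:5]>>CCC[c:9]1[n:8](C)[n:3][c:6](C(=O)OC)[n:5]1`. In the nitrile imine `C[N-:8][N+:3]#[C:6]C(=O)OC`, C6 carries a methyl ester, N8 carries a methyl group, and N3 stands between C6 and N8. C6-N3 is a triple bond, N3 has the formal plus charge and N8 has the formal minus charge. In `CCC[C:9]#[N:5]`, C9 carries a propyl chain, and N5 is the bare end of the cyano group, joined to C9 by a triple bond.

The step drawn here, read from left to right, is a 1,3-dipolar cycloaddition of a nitrile imine to a cyano group.

Two bonds form: C6-N5 joins the ester-bearing carbon to the cyano nitrogen, and N8-C9 joins the methyl-bearing nitrogen to the cyano carbon. The product `CCC[c:9]1[n:5][c:6](C(=O)OC)[n:3][n:8]1C` is a triazole, with a five-membered ring of three nitrogens and two carbons, and the drawing gives it no formal charges. N8 is the one ring nitrogen with a substituent; N3 and N5 have none. C6-N3 and N5-C9 are triple bonds on the left of the drawing and ring bonds on the right.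

All barriers rest on electronic energies from B3LYP-D3(BJ)/def2-SVP; the structures are the gas-phase ones throughout, and a solvent model is laid on them in single-point calculations; each barrier stands above the separated molecules. This step's barrier is 5.0 kcal/mol in the gas phase and 8.2 kcal/mol in a conductor-like polarizable continuum model of acetonitrile, a shift of +3.2 kcal/mol with the change of medium. With 48 steps of this class counted, the same change of medium shifts the barrier by +3.7 kcal/mol in the median, and by +2.2 kcal/mol to +4.7 kcal/mol in eight of ten; this step, itself counted, lies within that span. With a further step of the class in view, add 3.7 kcal/mol to the value in the gas phase, and the result estimates that step's barrier in the conductor-like model of acetonitrile; the margin on that is 1.5 kcal/mol, the span's greatest distance from the median; that margin is on the change of medium alone. This step's barrier by the rule is 5.0 kcal/mol plus 3.7 kcal/mol, which is 8.7 kcal/mol, while the conductor-like model of acetonitrile gives 8.2 kcal/mol, and that leaves 0.5 kcal/mol, inside the margin; the barrier in the gas phase, left as it is, lies 3.2 kcal/mol from the value computed in the conductor-like model of acetonitrile.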